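Bonds to account for in `CC[S@@:2]([CH2:9][CH3:1])=[N:4]S(=O)(=O)c1cccc(F)c1>>[CH2:1]=[CH2:9].CC[S:2][NH:4]S(=O)(=O)c1cccc(F)c1`: H1-N4 forms, H1-C1 breaks, C9-S2 breaks. Reading the left side: S2 carries two ethyl groups and is drawn double to N4, and N4 carries the sulfonyl group with its fluorophenyl ring. In the reacting ethyl group, C9 is the methylene carbon on S2, and C1 is the methyl end that holds H1. On the right, C1-C9 rises to a double bond and S2-N4 drops to a single bond. C1 and C9 leave as the alkene `[CH2:1]=[CH2:9]`. The other ethyl group stays on S2, and N4 holds the former H1 in the sulfenamide `CCSNS(=O)(=O)c1cccc(F)c1`. As drawn, from left to right, this step is a syn elimination of a sulfilimine over five centres, the nitrogen taking the beta hydrogen, giving an alkene and a sulfenamide.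

Where the structures come from: the saddle point and the minima on both sides were optimised at B3LYP-D3(BJ)/def2-SVP. Every other level in these notes is a single point on those geometries. Open questions for myself: how high is the barrier at the level of the geometries, what is the reaction energy there, and how far do those two numbers differ at the other levels?

For the energies, here the level is B3LYP-D3(BJ)/def2-SVP in the gas phase, energies are told in electronic energy and a barrier is measured from the reactant at its lowest located minimum, save where something else is named. The calculation gives this step a 23.4 kcal/mol barrier in electronic energy above the reactant at its lowest located minimum at B3LYP-D3(BJ)/def2-SVP in the gas phase. Next to the barrier goes a reaction energy that comes to 2.1 kcal/mol in electronic energy between the separate, relaxed molecules of the two sides at B3LYP-D3(BJ)/def2-SVP in the gas phase.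

Now the basis set changes and the functional stays. What comes out of that single point? It carries a 26.7 kcal/mol barrier in electronic energy above the reactant at its lowest located minimum at B3LYP-D3(BJ)/6-31G(d)//B3LYP-D3(BJ)/def2-SVP in the gas phase. Beside it stands a reaction energy that comes to 6.2 kcal/mol in electronic energy between the separate, relaxed molecules of the two sides at B3LYP-D3(BJ)/6-31G(d)//B3LYP-D3(BJ)/def2-SVP in the gas phase. In electronic energy in the gas phase, the change from B3LYP-D3(BJ)/def2-SVP to B3LYP-D3(BJ)/6-31G(d)//B3LYP-D3(BJ)/def2-SVP raises the barrier, counted from the reactant at its lowest located minimum, by 3.3 kcal/mol.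

Then the other way round: the basis set of the geometries stays and the functional changes. This single point has a 28.4 kcal/mol barrier in electronic energy above the reactant at its lowest located minimum at ωB97X-D/def2-SVP//B3LYP-D3(BJ)/def2-SVP in the gas phase. Its companion is a reaction energy that comes to 1.9 kcal/mol in electronic energy between the separate, relaxed molecules of the two sides at ωB97X-D/def2-SVP//B3LYP-D3(BJ)/def2-SVP in the gas phase. In electronic energy in the gas phase, the change from B3LYP-D3(BJ)/def2-SVP to ωB97X-D/def2-SVP//B3LYP-D3(BJ)/def2-SVP raises the barrier, counted from the reactant at its lowest located minimum, by 5.0 kcal/mol.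

One level remains, and here functional and basis set both change. What does the saddle point cost there? The step carries a 34.2 kcal/mol barrier in electronic energy above the reactant at its lowest located minimum at M06-2X/def2-TZVP//B3LYP-D3(BJ)/def2-SVP in the gas phase. With that comes a reaction energy that comes to 6.9 kcal/mol in electronic energy between the separate, relaxed molecules of the two sides at M06-2X/def2-TZVP//B3LYP-D3(BJ)/def2-SVP in the gas phase. In electronic energy in the gas phase, the change from B3LYP-D3(BJ)/def2-SVP to M06-2X/def2-TZVP//B3LYP-D3(BJ)/def2-SVP raises the barrier, counted from the reactant at its lowest located minimum, by 10.8 kcal/mol.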